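In `COC[C:8](=[CH2:2])[CH2:7][O:3][C:1](C)=[S:4]>>COC[C:8]([CH2:2][S:4][C:1](C)=[O:3])=[CH2:7]`, the bond to be made is S4-C2 and the bond to be broken is O3-C7. The step drawn here, read from left to right, is a [3,3] rearrangement of an O-allylic thiono compound to the S-allylic thiolo compound, drawn as one step. The reactant, `[CH2:2]=[C:8](COC)[CH2:7][O:3][C:1](C)=[S:4]`, is an open-chain thiono compound. Its C1 carries a methyl group, a double bond to S4 and a single bond to O3, and O3 is bonded to the methylene carbon C7. C7 is attached to C8, a carbon with three carbon neighbours: C7, the terminal methylene carbon C2 joined to it by a double bond, and the methylene carbon of a methoxymethyl group. S4 is terminal on this side, and O3 bridges C1 and C7. The product, `[CH2:7]=[C:8](COC)[CH2:2][S:4][C:1](C)=[O:3]`, is the isomeric thiolo compound. Here C1 belongs to an acetyl group, with O3 as its terminal oxygen, and S4 bridges C1 and the methylene carbon C2. C7 is the terminal methylene carbon on C8. C1-O3 rises to a double bond, and S4-C1 drops to a single bond. C7-C8 rises to a double bond, and C8-C2 drops to a single bond. Neither side carries a formal charge. The geometries come from B3LYP-D3(BJ)/def2-SVP and stay the same at both levels; electronic energies in the gas phase are used throughout; reaction energies are differences between the reactant and the product, each at its lowest located minimum. This step's reaction energy reads -11.0 kcal/mol at B3LYP-D3(BJ)/def2-SVP and -13.2 kcal/mol at ωB97M-V/def2-TZVP; that is a shift of -2.2 kcal/mol. Within the class, over 344 counted steps, the median shift is -1.3 kcal/mol, with eight of ten between -1.9 kcal/mol and -0.8 kcal/mol; among those counted, this step lies under that span. As to a further step of the class, its reaction energy at B3LYP-D3(BJ)/def2-SVP less 1.3 kcal/mol stands for the one at ωB97M-V/def2-TZVP, allowing 0.6 kcal/mol (how far that span reaches from its median); the margin is on the shift between the two levels alone, not on how accurate either level is. Worked on this step, -11.0 kcal/mol less 1.3 kcal/mol makes -12.3 kcal/mol; the value computed at ωB97M-V/def2-TZVP is -13.2 kcal/mol, 0.9 kcal/mol away, outside the margin.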